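`CC[N:6]=[CH2:4].[H]/N=[CH:7]/[NH2:2]>>[H]/N=[CH:7]/[CH2:4][N:6](CC)[NH2:2]`

An N-ethyl imine with a terminal methylene end meets formamidine, which has an amino group and an imino group on one carbon. Which atom of the amino group's neighbourhood, the amino nitrogen itself among them, is most positive at the transition state of the three places? As drawn, C4-C7 forms, N6-N2 forms and N2-C7 breaks. In the calculation at the reactant end of the path the two partners lie side by side in one complex.

Reactant end of the path, transition state, product end: in that order, the labelled atoms' IAO charges, at B3LYP-D3(BJ)/def2-SVP, in e: C7 0.14, 0.13, 0.04; N2 -0.48, -0.29, -0.46; N6 -0.25, -0.18, -0.16; C4 -0.10, -0.22, -0.17. N2 is the amino nitrogen of the formamidine, which leaves its carbon for the imine nitrogen, and of the three places it is at the transition state that N2 is most positive: by 0.19 e against the reactant end of the path, by 0.17 e against the product end. C4 is the methylene carbon of the imine, the atom that is joined to the amidine carbon, and the largest shift toward negative charge among the labelled atoms on the way to the transition state is C4's: 0.12 e.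

Bond by bond, the Wiberg order (IAO basis, at B3LYP-D3(BJ)/def2-SVP) at the reactant end of the path, the transition state, the product end: C4-C7 0.00, 0.75, 0.99; N6-N2 0.05, 0.64, 1.03; N2-C7 1.26, 0.84, 0.01; C4-N6 1.98, 1.08, 0.98. C4-C7 is the new carbon-carbon bond and N2-C7 the old bond from the amino group to the amidine carbon; at the transition state C4-C7, which forms, has gone through 76% of its change in bond order, the most among the bonds that form or break, and N2-C7, which breaks, through 33%, the least. The synchronicity at the transition state is 0.79: it is counted only over the bonds that form or break (C4-C7, N6-N2 and N2-C7), not over those that only change their order, and 1 would mean that all of them have gone through the same share of their change in bond order. The Wiberg orders of an atom's own changing bonds, summed at the reactant end of the path, then at the transition state, then at the product end: N2 (N6-N2 and N2-C7): 1.31, 1.48, 1.04, with its highest value at the transition state; C4 (C4-C7 and C4-N6): 1.98, 1.83, 1.97, with its lowest value at the transition state. Highest at the transition state, by 0.10 or more against both ends, in 97, neither highest nor lowest by that much in 2, lowest in 1: that is how the sum of the orders of an atom's changing bonds stands in every 100 labelled nitrogen and oxygen atoms, in the steps computed for this set as this one was, that have two or more such bonds and are more positive at the transition state than at either end of the path; N2 is among the 97 with the highest sum at the transition state. The four reacting atoms C4, N6, N2 and C7 form a ring at the transition state, and to reach it the calculation gives a barrier of 81.4 kcal/mol in electronic energy above the separated molecules at ωB97M-V/def2-TZVP//B3LYP-D3(BJ)/def2-SVP in the gas phase.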